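Notes to self: start from the groups on and next to the reacting atoms in the drawing, `COC(OC)/C(C)=[C:5]1/[CH2:1][C:6](=O)[O:2]1>>COC(OC)C(C)=[C:5]=[O:2].O=[C:6]=[CH2:1]`.

As drawn, from left to right, this step is a [2+2] cycloreversion of a 4-alkylidene beta-lactone to two ketenes.

C5 is the ring carbon with the exocyclic double bond, and the other end of that double bond bears a methyl group and a dimethoxymethyl group. C1 is a methylene carbon with C5 and C6 as its neighbours. C6 is the carbonyl carbon, and O2 is the ring oxygen, bonded to C6 and to C5. The reactant holds a four-membered ring of three carbons and one oxygen.

The right side has two separate molecules. One is the substituted ketene `COC(OC)C(C)=[C:5]=[O:2]`: C5 sits between O2 and the carbon bearing the methyl and dimethoxymethyl groups, with a double bond to each. The other is the unsubstituted ketene `[CH2:1]=[C:6]=O`, with C1 as its methylene end and C6 doubly bonded to C1 and to the carbonyl oxygen.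

Two ring bonds break: C1-C5 and C6-O2. C1-C6 rises to a double bond. O2-C5 rises to a double bond. No pair of atoms unbonded in the reactant is joined in the products.

Both levels are run on one set of geometries, from B3LYP-D3(BJ)/def2-SVP; a reaction energy is the difference between the separate, relaxed molecules of the two sides; the comparison is of electronic energies in the gas phase.

For this step the calculation gives a reaction energy of 26.5 kcal/mol at B3LYP/def2-SVP and of 30.3 kcal/mol at B3LYP-D3(BJ)/def2-SVP, a shift of +3.8 kcal/mol.

Within the class, over 54 counted steps, the median shift is +3.9 kcal/mol and eight of ten fall between +3.2 kcal/mol and +5.5 kcal/mol; this step is among those counted and lies inside that span.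

For a further step in this class, the reaction energy at B3LYP-D3(BJ)/def2-SVP is estimated as the one at B3LYP/def2-SVP plus 3.9 kcal/mol; the margin is 1.6 kcal/mol, as far as that span reaches from the median; that margin is on the change of level alone.

On this step: 26.5 kcal/mol plus 3.9 kcal/mol gives 30.4 kcal/mol; at B3LYP-D3(BJ)/def2-SVP the calculation gives 30.3 kcal/mol, 0.1 kcal/mol away, inside the margin.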